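`CC[C:4](=O)[O:1]/[CH:9]=[N:6]/CC(C)C`

One swap separates these two structures: the group on N6. The isobutyl member runs as `CC[C:4](=O)[O:1]/[CH:9]=[N:6]/CC(C)C>>CC[C:4](=O)[N:6](CC(C)C)[CH:9]=[O:1]`, and the 2-chlorophenyl member runs as `CC[C:4](=O)[O:1]/[CH:9]=[N:6]/c1ccccc1Cl>>CC[C:4](=O)[N:6](c1ccccc1Cl)[CH:9]=[O:1]`. In the isobutyl member N6 carries a methylene carbon; in the 2-chlorophenyl member it carries a ring carbon. That group is a six-membered carbon ring with chlorine on the ring atom next to the point of attachment.

Reading the drawing, for both: C4 is the carbonyl carbon, and it starts on O1. O1 is bonded to C9, and C9 is double bonded to N6. N6-C4 forms and O1-C4 breaks, in the same step. The carbonyl group carried by O1 ends up on N6. Around C9 the drawing changes too: C9-O1 rises to a double bond, and C9-N6 drops to a single bond. C9 keeps its hydrogen and ends as a formyl carbon.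

Where does the swap sit, then? Directly on a reacting atom: N6 is the atom that gains a bond. Open questions for these notes: what does the swap do to the barrier, what do the two transition states look like, and where does each step end?

Barrier comes up now. What follows is electronic energy at ωB97M-V/def2-TZVP on geometries from B3LYP-D3(BJ)/def2-SVP in the gas phase, with each barrier counted from the reactant at its lowest located minimum, wherever nothing else is named. Across the pair, from the isobutyl member to the 2-chlorophenyl member the barrier in electronic energy above the reactant at its lowest located minimum at ωB97M-V/def2-TZVP//B3LYP-D3(BJ)/def2-SVP in the gas phase goes down by 1.7 kcal/mol, from 24.7 kcal/mol to 23.0 kcal/mol.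

On to the transition states, member beside member. The bond orders are of Wiberg's kind, in the IAO basis, at B3LYP-D3(BJ)/def2-SVP. The varied group stands on N6. The bond to ask about next is N6-C4, then O1-C4, on the other side of C4. How far has each one got in each member, and how evenly do the two change? The two members are about the same in the mean share of their change in bond order that the two forming and breaking bonds have made, the share of its change in bond order that N6-C4 has made, the share of its change in bond order that O1-C4 has made and the synchronicity, all at the transition state.

And the position of the saddle point on the path? In the calculation, the transition state is central in both members.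

Now the far end of the step. Both products have N6 bonded to C4, to C9 and to the varied group, with C9 double bonded to O1. How do the two products compare with their reactants? The reaction energy in electronic energy between the reactant and the product, each at its lowest located minimum at ωB97M-V/def2-TZVP//B3LYP-D3(BJ)/def2-SVP in the gas phase for the isobutyl member, -14.3 kcal/mol, and that for the 2-chlorophenyl member, -13.5 kcal/mol, are about the same.

One last check for later: how much does the barrier comparison hang on the method used? Taken from the geometry calculation itself, the barrier in electronic energy above the reactant at its lowest located minimum at B3LYP-D3(BJ)/def2-SVP in the gas phase for the 2-chlorophenyl member, 20.2 kcal/mol, is lower than that for the isobutyl member, 22.6 kcal/mol.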